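At the reactant end of the path I have two ordinary bottles in mind: an alcohol and a ketone, each with every hydrogen still on its own molecule. The scheme as drawn is `Fc1cc(F)cc([CH2:5][OH:8])c1.C1C[C:4](=[O:3])C1>>Fc1cc(F)cc([CH:5]=[O:8])c1.C1C[CH:4]([OH:3])C1`. The step drawn here, read from left to right, is an uncatalysed transfer of two hydrogens from an alcohol to a carbonyl group.

Start on the left. C5 is the benzylic carbon: it carries the benzene ring with its two fluorines, the oxygen O8, the hydrogen H5 and a second hydrogen with no label. O8 carries H8, so this partner is a plain primary alcohol. The other partner is cyclobutanone: C4 sits in a ring of four carbons and holds O3 by a double bond.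

Now the right side. C5-O8 rises to a double bond, giving an aldehyde on the fluorinated ring. C4-O3 drops to a single bond, giving an alcohol on the four-membered ring. To get there, H5-C5 and O8-H8 break; H5-C4 and H8-O3 form. H5 goes from carbon to carbon, and H8 goes from oxygen to oxygen. The hydrogen with no label stays on C5. No charged atom appears on either side of the arrow, and no third molecule stands in the scheme. Anyone weighing a scheme like this wants a few plain answers from the calculation.

Two conventions for what comes. Unless something else is named, an energy here is an electronic energy at B3LYP-D3(BJ)/def2-SVP in the gas phase and a barrier is counted from the complex of the two partners. The bond orders are of Wiberg's kind, in the IAO basis.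

The path runs in one stage. Where on that path does the transition state lie? The transition state is reached at 49% of the stretch of the path in which the bonds change. Watch H5 and H8 at that point, each with its old bond and its new one: 49% into the stretch of the path in which the bonds change, the electronic energy at B3LYP-D3(BJ)/def2-SVP in the gas phase stands at 33.2 kcal/mol above the complex of the two partners; H5-C4 is 1.33 Å long (bond order 0.46), H8-O3 is 1.20 Å long (0.43), H5-C5 is 1.35 Å long (0.46), O8-H8 is 1.19 Å long (0.44).

How far have the four bonds come at the top of the climb? The four forming and breaking bonds have made 50% of their change in bond order at the transition state, on average: by that measure (under 40% early, over 60% late) it is central; where it lies on the way, in per cent of the stretch, is another measure.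

How high is that climb? The calculation gives a 33.2 kcal/mol barrier at B3LYP-D3(BJ)/def2-SVP in the gas phase, in electronic energy, above the complex of the two partners, and beside it stands a 39.5 kcal/mol barrier at ωB97M-V/def2-TZVP//B3LYP-D3(BJ)/def2-SVP in the gas phase, in electronic energy, above the complex of the two partners.

What do H5-C5 and O8-H8 look like on the far side of the pass? 98% into the stretch of the path in which the bonds change, the electronic energy at B3LYP-D3(BJ)/def2-SVP in the gas phase stands at 16.0 kcal/mol above the complex of the two partners; H5-C4 is 1.10 Å long (bond order 0.86), H8-O3 is 0.98 Å long (0.78), H5-C5 is 1.82 Å long (0.07), O8-H8 is 1.73 Å long (0.09). The point at 98% of that stretch is not the path's end: its energy stands 11.7 kcal/mol above the minimum at the product end of the path. The calculation assigns the step a reaction energy of 4.3 kcal/mol at B3LYP-D3(BJ)/def2-SVP in the gas phase, in electronic energy, between the minima at the two ends of the path.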